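The drawing puts two molecules side by side: `c1(-c2nc(=O)n(Cc3ccc(cc3)C)c3ccc(cc23)OC[C:1]#[CH:4])ccc(cc1)C(C)C.[N-:6]=[N+:9]=[N:7]Cc1ccc(F)cc1>>c1(-c2c3c(ccc(OC[c:1]4[n:6][n:9][n:7](Cc5ccc(F)cc5)[cH:4]4)c3)n(Cc3ccc(C)cc3)c(n2)=O)ccc(C(C)C)cc1`. The substrate carries a methylene ether arm capped by the alkyne C1-C4, with C1 bonded to the methylene group and C4 as the terminal carbon bearing hydrogen. In the fluorobenzyl azide, the chain of N7, N9 and N6 is joined to the benzyl carbon through N7. The new bonds are C4-N7 and C1-N6. The product carries a new five-membered ring, with the fluorobenzyl group on one ring nitrogen.

The reaction is a cycloaddition of an azide to a terminal alkyne that gives the 1,4-triazole.

The forecaster was given the structures, the changing bonds, the method and the questions, but no number. The forecaster reasoned that the barrier would come mainly from distorting the two partners. The azide would have to bend strongly from linearity and the alkyne would have to bend at both carbons, and the forecaster expected early orbital overlap to repay this cost only in part. The forecaster judged that neither partner would be strongly activated. The forecaster thought the ether oxygen would withdraw slightly through the methylene group and lower the alkyne's orbitals a little. The benzyl group on the azide should behave much like a simple alkyl group, and the distant ring groups should play little electronic role. The forecaster reasoned from these points to its figure for the barrier.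

For the two forming bonds, the forecaster reasoned that the substituent on C1 would delay the approach of that carbon. The forecaster expected the terminal carbon C4 to come closer to N7, even though N7 would bear the benzyl group. The forecaster concluded that C1-N6 would be slightly longer and C4-N7 slightly shorter.

Now to the calculation. Both energies and geometries were produced by OrbMol v2, a neural network potential. The potential mimics ωB97M-V/def2-TZVPD. A small network taught on similar steps at the potential's target DFT level corrected geometries and energies alike. For the energies, the measure is gas-phase electronic energy, from the two partners' complex.

For this pair of molecules, the calculation shows a barrier of 21.7 kcal/mol. The blind forecast of 22.0 kcal/mol for the barrier lay 0.3 kcal/mol too high. The step as a whole comes with a -74.9 kcal/mol reaction energy from one end of the path to the other. One conformer and arrangement of the partners was followed, and a lower one is not ruled out.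

Next comes the structure at the saddle point. GFN2-xTB yielded both the charges and the Wiberg bond orders. The alkyne there has a bond order of 2.59 for C4-C1 at the transition state. The azide chain has a bond order of 1.48 for N7-N9 and a bond order of 2.06 for N9-N6. The two new bonds show a bond order of 0.25 for C4-N7 and a bond order of 0.27 for C1-N6. Between the two molecules, the substrate has given up electron density at the transition state, and the fluorobenzyl azide has taken up electron density at the saddle point.

For comparison with the finished ring, the product has C4-N7 at 1.35 Å at the product end of the path and C1-N6 measuring 1.36 Å at the end of the path. The saddle point itself has C4-N7 measuring 2.14 Å in the transition state. The guess of 2.12 Å for C4-N7 proved 0.02 Å too short. The other new bond there shows C1-N6 measuring 2.14 Å at the saddle. The forecast of 2.19 Å for C1-N6 turned out 0.05 Å too long.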